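Notes to self, read off the drawing. In the reactant `C/[N:2]=[C:5](\C)[O:7][c:1]1ccccc1`, O7 carries a phenyl ring through C1 and is also bonded to C5; C5 bears a methyl group and is double-bonded to N2, and N2 bears a methyl group of its own. The five other ring carbons carry hydrogen only. The product is `C[N:2]([C:5](C)=[O:7])[c:1]1ccccc1`. As drawn, from left to right, this step is a Chapman rearrangement.

The left side is an imidate, with O7 and N2 both on C5. The right side is an amide: C5 is a carbonyl carbon with O7 as its oxygen, and N2 is the amide nitrogen, bonded to three carbons, namely C1, C5 and its methyl carbon. The new bond on the product side is C1-N2, which puts the phenyl ring on nitrogen. Gone is C1-O7: C1 passes from O7 to N2. O7-C5 rises to a double bond and C5-N2 drops to a single bond. In the reactant O7 has two neighbours, C1 and C5; in the product it has C5 alone.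

By reaction energy is meant the difference between the reactant and the product, each at its lowest located minimum; electronic energies in the gas phase are used throughout; the geometries come from B3LYP-D3(BJ)/def2-SVP and stay the same at both levels. The reaction energy of this step is -19.1 kcal/mol at B3LYP/def2-SVP, -21.3 kcal/mol at B3LYP-D3(BJ)/def2-SVP: a shift of -2.2 kcal/mol. Within the class, over 151 counted steps, shifts run from -3.4 kcal/mol to -1.7 kcal/mol in eight cases of ten, with a median of -2.4 kcal/mol; this step, one of those counted, lies inside that span. For a further step in this class, the estimate of the reaction energy at B3LYP-D3(BJ)/def2-SVP is the value at B3LYP/def2-SVP less 2.4 kcal/mol, give or take 1.0 kcal/mol, as far as that span reaches from the median; that margin is on the change of level alone. For this step the rule yields -19.1 kcal/mol less 2.4 kcal/mol, that is -21.5 kcal/mol; at B3LYP-D3(BJ)/def2-SVP the calculation gives -21.3 kcal/mol; the two values lie 0.2 kcal/mol apart, inside the margin.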